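Begin with what is drawn, and trust nothing else yet: `[C@@H]1(c2c(O[C@@H]1c1cc(OC)c(cc1)O)c(cc(c2)/[CH:9]=[CH:3]/C(OC(C)C)=O)OC)C(OC(C)C)=O.[CH:5]1=[CH:4][CH:7]=[CH:6]C1>>C(OC(C)C)(=O)[C@H]1c2c(c(OC)cc(c2)[C@H:9]2[C@H:3](C(OC(C)C)=O)[C@@H:6]3[CH:7]=[CH:4][C@H:5]2C3)O[C@@H]1c1ccc(c(c1)OC)O`. What has to be known first? Which atoms change partners. On the left, C9 and C3 share a double bond. C3 carries the isopropyl ester group and C9 carries an aromatic ring. In the cyclopentadiene, C5-C4 and C7-C6 are double bonds, C4-C7 is a single bond, and a methylene joins C5 and C6. On the right, C9-C5 and C3-C6 are new bonds, C9-C3, C5-C4 and C7-C6 drop to single bonds, and C4-C7 becomes double. This is a Diels-Alder reaction.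

What could anyone conclude from this much? The forecaster was given the drawings, the bonds that change, the method and what was asked, and no number. The forecaster reasoned that the ester group on C3 would make C9 the more electrophilic end of the alkene. That pull alone should put C9-C5 well ahead of C3-C6. The forecaster argued that the aryl ring on C9 would donate against the ester group. It also expected that ring to lose some conjugation as C9 pyramidalised. These effects should reduce the difference between the new bonds without reversing it. The forecaster expected C3-C6 to be somewhat longer than C9-C5 at the saddle point.

For the barrier, the forecaster pictured a simple acrylate ester with cyclopentadiene as its reference. It reasoned that the aryl group would add to that barrier because it should stabilise the alkene through conjugation and make the alkene less electrophilic. The forecaster expected attraction between the diene and the large substrate to offset part of that increase.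

What stands behind any number offered in reply? The neural network potential OrbMol v2 provided both geometries and energies. The potential approximates ωB97M-V/def2-TZVPD. A small network taught on like steps at the potential's target DFT level corrected geometries and energies alike. The measure is gas-phase electronic energy, from the separate molecules.

Is the step worth anything in energy? The step as a whole comes to a -25.3 kcal/mol reaction energy, between the separated, relaxed molecules of the two sides. And how high is the climb? The calculation arrives at a 13.0 kcal/mol barrier. The blind forecast of 15.0 kcal/mol for the barrier proved 2.0 kcal/mol too high. A single initial conformer lies behind the barrier.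

One energy says nothing about the bonds, so what do they look like at the saddle point? Bond orders (Wiberg) and charges are those of GFN2-xTB. The computed structure has C9-C5 with a bond order of 0.36 at the saddle and C3-C6 with a bond order of 0.30. Among the bonds drawn double on the left, it has C9-C3 with a bond order of 1.41, C5-C4 with a bond order of 1.44 and C7-C6 with a bond order of 1.46. The link drawn single in the cyclopentadiene appears as C4-C7 with a bond order of 1.41.

Lengths need a yardstick, so what do the new bonds measure once made? The product has C9-C5 at 1.57 Å at the product end and C3-C6 measuring 1.57 Å at the product end. Now the saddle point itself, where the computed structure has C9-C5 at 2.13 Å at the transition state. The guess of 2.20 Å for C9-C5 turned out 0.07 Å too long. The other new bond appears there as C3-C6 measuring 2.24 Å in the transition state. The forecast of 2.27 Å for C3-C6 proved 0.03 Å too long. The carbonyl group on the alkene lies under the diene (endo), and the other approach is not told here.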